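The place to start is what sits on the reacting atoms in the step as drawn: `C[N-:5][N+:7]#[C:4]c1cccc(C(F)(F)F)c1.COC(=O)[C:8]#[N:6]>>COC(=O)[c:8]1[n:5](C)[n:7][c:4](-c2cccc(C(F)(F)F)c2)[n:6]1`. Partner A is `C[N-:5][N+:7]#[C:4]c1cccc(C(F)(F)F)c1`, which bears C4, N5 and N7, and partner B is `COC(=O)[C:8]#[N:6]`, which bears N6 and C8. In partner A, C4 carries a benzene ring with a trifluoromethyl group in the meta position, N5 carries a methyl group and a formal negative charge, and N7, between them, carries a formal positive charge and no substituent. In partner B, C8 carries the ester group, while N6 is the bare end of the cyano group. The step drawn here, read from left to right, is a 1,3-dipolar cycloaddition of a nitrile imine to a cyano group.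

Two bonds form: C4-N6 and N5-C8. The product holds a ring of five atoms, with the methyl group, the ester group and the benzene ring all attached to it. The drawing also has C4-N7 and N6-C8 as triple bonds on the left, and both end up inside the ring.

The drawing leaves several matters open. Does the path stop anywhere on the way to the ring? What must be known here is the shape of the computed path: the path has a single stage, and its saddle point has a single imaginary frequency of 293i cm-1.

What does that saddle point look like? The two new contacts stand at 2.18 Å for C4-N6 and 2.25 Å for N5-C8 at the transition state. For scale, the finished ring has C4-N6 at 1.36 Å at the product end of the path and N5-C8 at 1.37 Å.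

Distances leave a further question: how much bonding do they carry? The charges are IAO charges and the bond orders are of Wiberg's kind, in the IAO basis, at B3LYP-D3(BJ)/def2-SVP. The new contacts have a C4-N6 bond order of 0.26 at the transition state and an N5-C8 bond order of 0.22. Put as progress, C4-N6 has covered 19% of the way to its product bond order, and N5-C8 has covered 17% of the way to its product bond order. Is either new bond in front? C4-N6 and N5-C8 are about equally far along at the transition state, with a synchronicity of 0.95 at the transition state. And where on the path does this point lie? The saddle point is early, and the two forming bonds have made 18% of their change in bond order on average at the transition state.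

What has become of the two triple bonds by then? The same structure has a C4-N7 bond order of 2.07 and an N6-C8 bond order of 2.60.

Which partner supplies the electrons for the new bonds? The frontier orbitals are one place to look: the gap from the HOMO of partner A to the LUMO of partner B at B3LYP-D3(BJ)/def2-SVP, 4.0 eV, is smaller than the gap from the HOMO of partner B to the LUMO of partner A at B3LYP-D3(BJ)/def2-SVP, 7.0 eV. A sceptic also wants to see the charge itself move, and in the calculation partner A has given up 0.14 e of charge at the transition state, while partner B has taken up 0.14 e of charge at the transition state.

Only the energies remain: how high is the pass, and where does the step end? What follows is free energy (low modes after Grimme, 1 M) at ωB97M-V/def2-TZVP on geometries from B3LYP-D3(BJ)/def2-SVP in the gas phase, with each barrier counted from the complex of the two partners, wherever nothing else is named. The calculation places the pass at a barrier that comes to 10.8 kcal/mol above the complex of the two partners, in free energy (low modes after Grimme, 1 M) at ωB97M-V/def2-TZVP//B3LYP-D3(BJ)/def2-SVP in the gas phase. The step ends with a -82.3 kcal/mol reaction energy between the minima at the two ends of the path, in free energy (low modes after Grimme, 1 M) at ωB97M-V/def2-TZVP//B3LYP-D3(BJ)/def2-SVP in the gas phase.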